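Let us put the step on the board: `C1N(CCN(c2cc(OC)c(Nc3nc4n(c(cc(c4cn3)C)=O)-c3cc(C(C)C)[c:9]c(N(C(C=C)=O)C[CH:6]=[CH2:4])c3)cc2)C1)C>>C(C)(C)c1[c:9]2c(cc(-n3c4c(cnc(n4)Nc4c(OC)cc(N5CCN(CC5)C)cc4)c(C)cc3=O)c1)N(C(=O)C=C)C[C@H:6]2[CH2:4]`. C9 is the radical carbon of the aryl ring, and it has two ring neighbours. One carries the isopropyl group, and the other carries the amide nitrogen. That nitrogen also bears the acryloyl group and the allyl group, whose methylene links it to C6. C6 is the inner alkene carbon, and C4 is the terminal methylene.

The reaction is a five-membered ring closure by an aryl radical onto an allyl group. One bond forms, C6-C9, and C4-C6 becomes single. The product carries its radical on C4.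

The forecaster reasoned that the localized radical at C9 should be very reactive and that the step should be strongly exothermic. It reasoned that the transition state should be early and that the new bond should stay long. The forecaster expected the short tether through the nitrogen to hold the alkene close to C9. The forecaster thought the isopropyl group would not block the approach. The forecaster reasoned that holding the allyl arm in place would cost some entropy and add to the free energy barrier.

Now the transition state. The optimised structure shows a C6-C9 separation of 2.35 Å at the saddle. The forecast of 2.30 Å for C6-C9 was 0.05 Å too short. For the alkene bond, that picture shows C4-C6 measuring 1.34 Å in the transition structure, and the reactant shows a C4-C6 distance of 1.32 Å at the path's reactant end. In the product we read a C4-C6 distance of 1.49 Å at the path's product end, beside C6-C9 measuring 1.52 Å in the path's last minimum.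

How high is the climb? Gas-phase free energy (298 K, 1 atm, Grimme's treatment of low modes) is meant, counted from the minimum on the reactant side. Both geometries and energies are those of the neural network potential OrbMol v2. The climb comes out as a 2.6 kcal/mol barrier. The blind guess of 6.0 kcal/mol for the barrier came out 3.4 kcal/mol too high. The energy balance of the step is a reaction energy of -35.0 kcal/mol, between the path's two minima. The path began from one initial conformer. The potential approximates ωB97M-V with def2-TZVPD.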